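`O=C(NC1CCNCC1)[c:4]1n[nH]c[c:1]1[NH:5][C:2](=[O:3])[c:7]1c(F)cc(F)cc1F`

The part that moves is the C2-N5 bond, and that is where your question about this amide begins. Here is the whole molecule: `O=C(NC1CCNCC1)[c:4]1n[nH]c[c:1]1[NH:5][C:2](=[O:3])[c:7]1c(F)cc(F)cc1F`. The step is a rotation around the carbon-nitrogen bond of an N-aryl amide. On one end of the axis, C2 carries O3 and also C7, a carbon of a benzene ring with fluorine on both carbons beside C7 and on the carbon opposite it. On the other end, N5 carries H5 and also C1, a carbon of a pyrazole ring. That ring has its pair of adjacent nitrogens, one bearing hydrogen, and its carbon C4, next to C1, holds a second amide. The nitrogen of that second amide sits on a piperidine ring, far from the axis. The origin of both energies and geometries is OrbMol v2, a neural network potential.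

The drawing leaves several things open. Which group stands beside O3 at each end of the motion? Where do the groups on N5 point halfway? Does the axis stretch on the way up, and does C2-O3 respond? Does N5 keep its shape? Do the bonds to the rings on either side stay still? And what does the passage cost?

Take the ends first. In the starting form C1 stands on the side of O3, and in the final form H5 does. In the starting form the dihedral angle O3-C2-N5-H5 is about 180°, at the top of the barrier 49°, in the final form about 10°. The torsion O3-C2-N5-C1 reads -73° at the top of the barrier, against about 0° in the starting form and about 180° in the final form. Now look at the halfway point. At the top of the barrier both groups on N5 lean toward O3, one on each face of the carbonyl plane. At the top of the barrier C2-N5 stands at 1.43 Å; it is 1.35 Å in the starting form and 1.36 Å in the final form. At the top of the barrier C2-O3 reads 1.20 Å; it is 1.21 Å in the starting form and 1.21 Å in the final form. At the top of the barrier the total of the bond angles around N5 comes to about 335°; it is 360° in the starting form and 359° in the final form.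

Then look outward, at the ring on each side. C1-N5 turns as well on the way. At the top of the barrier the tilt about C1-N5, counted from flat, comes to about 40°; it is about 0° in the starting form and about 25° in the final form. C2-C7 turns as well on the way. C2-C7 moves from 1.51 Å in the starting form to 1.50 Å at the top of the barrier and to 1.51 Å in the final form.

The energies come from the same calculation. The potential imitates ωB97M-V in def2-TZVPD. Here is the scale for everything that follows. Values are gas-phase electronic energy, counted from the first minimum, where nothing else is named. The passage goes over a saddle point 21.4 kcal/mol above the start in electronic energy. A single starting conformer underlies the barrier. The same passage carries a barrier of 21.9 kcal/mol in free energy at 298 K, low modes treated after Grimme. The end lies 5.1 kcal/mol above the start in electronic energy, and in free energy at 298 K the end lies at 5.3 kcal/mol against the start. The final form faces a barrier of 16.3 kcal/mol in electronic energy for the way back. Only one of the two paths over the top was computed.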